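Start from the structures: `C[C:5]#[N+:8][CH-:7]/[C:10](C)=[C:1](/c1ccoc1)[CH3:4]>>C/[CH:5]=[N:8]/[CH:7]=[C:10](/C)[C:1](c1ccoc1)=[CH2:4]`. On the left, C5 carries a methyl group and is bonded to N8, which bears the formal positive charge. N8 is bonded to C7, the carbon with the formal negative charge. C7 is joined to C10, which carries a methyl group of its own, and C10 is double-bonded to C1. C1 carries a furan ring, attached through a ring carbon, and also the methyl carbon C4, which holds H4.

What has to change? H4-C5 forms and H4-C4 breaks. C4-C1 rises to a double bond, C10-C7 rises to a double bond, C1-C10 drops to a single bond, and C5-N8 drops from a triple to a double bond. The step drawn here, read from left to right, is a [1,6] shift of hydrogen from a methyl group, cis to the dipole on the far carbon of the vinyl group, to the nitrile carbon of a C-vinyl nitrile ylide, giving a 2-azatriene.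

A sceptic wants to know what the drawing leaves open. How high is the barrier? How much does that number depend on the level of theory? The saddle point and the minima on both sides were optimised at B3LYP-D3(BJ)/def2-SVP in gas phase, and each further level is a single point on those geometries. Unless something else is named, an energy here is an electronic energy at B3LYP-D3(BJ)/def2-SVP in the gas phase and a barrier is counted from the minimum at the reactant end of the path. For this step the calculation finds a 9.0 kcal/mol barrier above the minimum at the reactant end of the path, in electronic energy at B3LYP-D3(BJ)/def2-SVP in the gas phase.

What do the same structures yield at the other levels? One answer is a 10.1 kcal/mol barrier above the minimum at the reactant end of the path, in electronic energy at B3LYP/def2-SVP//B3LYP-D3(BJ)/def2-SVP in the gas phase. Next comes a 10.1 kcal/mol barrier above the minimum at the reactant end of the path, in electronic energy at ωB97X-D/def2-SVP//B3LYP-D3(BJ)/def2-SVP in the gas phase. The last in the row is a 12.5 kcal/mol barrier above the minimum at the reactant end of the path, in electronic energy at ωB97M-V/def2-TZVP//B3LYP-D3(BJ)/def2-SVP in the gas phase.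

The two ends of the path need the same check. What lies between them, level by level? The starting entry is a -20.0 kcal/mol reaction energy between the minima at the two ends of the path, in electronic energy at B3LYP-D3(BJ)/def2-SVP in the gas phase. Then comes a -18.8 kcal/mol reaction energy between the minima at the two ends of the path, in electronic energy at B3LYP/def2-SVP//B3LYP-D3(BJ)/def2-SVP in the gas phase. The third entry is a -23.3 kcal/mol reaction energy between the minima at the two ends of the path, in electronic energy at ωB97X-D/def2-SVP//B3LYP-D3(BJ)/def2-SVP in the gas phase. The row closes with a -26.2 kcal/mol reaction energy between the minima at the two ends of the path, in electronic energy at ωB97M-V/def2-TZVP//B3LYP-D3(BJ)/def2-SVP in the gas phase.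

One question remains: what separates the barrier at the level of the geometry from the barrier at the last level of the row? Going from B3LYP-D3(BJ)/def2-SVP to ωB97M-V/def2-TZVP//B3LYP-D3(BJ)/def2-SVP, in electronic energy in the gas phase, raises the barrier, counted from the minimum at the reactant end of the path, by 3.5 kcal/mol.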